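`[CH3:8][OH:4].CC(C)(C1OCCO1)[CH:2]=[O:6]`

The aldehyde carbon C2 carries one hydrogen and the carbonyl oxygen O6, and its third neighbour is a quaternary carbon bearing two methyl groups and a dioxolane ring. The other partner is methanol, in which C8 bears three hydrogens, among them H8, and the hydroxyl oxygen O4 bears H4. Drawn with labels, the step is `[CH3:8][OH:4].CC(C)(C1OCCO1)[CH:2]=[O:6]>>[CH2:8]=[O:4].CC(C)(C1OCCO1)[CH2:2][OH:6]`. As drawn, from left to right, this step is an uncatalysed transfer of two hydrogens from an alcohol to a carbonyl group. H8 passes from C8 to C2 and H4 passes from O4 to O6: H8-C2 and H4-O6 form, while H8-C8 and O4-H4 break. C8-O4 rises to a double bond and C2-O6 drops to a single bond, leaving formaldehyde and a primary alcohol.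

The forecaster reasoned that the barrier would come from bending two strong bonds at once and from partial charge separation. The quaternary carbon next to C2 was expected to resist the pyramidalization of C2 and to push the barrier up. The forecaster reasoned that formaldehyde would be a less stabilized carbonyl than an alkyl-substituted aldehyde, so the exchange should run uphill.

For the numbers that come next, unless the sentence names something else, read every energy as electronic energy at ωB97M-V/def2-TZVP on geometries from B3LYP-D3(BJ)/def2-SVP in the gas phase and every barrier as measured from the separated molecules. The calculation gives the step a 28.8 kcal/mol barrier in electronic energy above the separated molecules at ωB97M-V/def2-TZVP//B3LYP-D3(BJ)/def2-SVP in the gas phase. The blind forecast of 39.0 kcal/mol for the barrier in electronic energy above the separated molecules at ωB97M-V/def2-TZVP//B3LYP-D3(BJ)/def2-SVP in the gas phase turned out 10.2 kcal/mol too high.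

Other kinds of energy put other numbers on the same saddle point. Zero-point energy brings a 26.7 kcal/mol barrier in electronic energy with zero-point energy above the separated molecules at ωB97M-V/def2-TZVP//B3LYP-D3(BJ)/def2-SVP in the gas phase. Enthalpy brings a 25.5 kcal/mol barrier in enthalpy above the separated molecules at ωB97M-V/def2-TZVP//B3LYP-D3(BJ)/def2-SVP in the gas phase. For free energy, the harmonic treatment yields a 38.8 kcal/mol barrier in free energy (harmonic, 1 atm) above the separated molecules at ωB97M-V/def2-TZVP//B3LYP-D3(BJ)/def2-SVP in the gas phase. The treatment of low modes after Grimme gives each vibration an entropy between that of a harmonic oscillator and that of a free rotor, closer to the rotor the softer the vibration, while zero-point energy and enthalpy stay harmonic. This treatment yields a 39.3 kcal/mol barrier in free energy (low modes after Grimme, 1 atm) above the separated molecules at ωB97M-V/def2-TZVP//B3LYP-D3(BJ)/def2-SVP in the gas phase. With the other standard state, the two treatments come to a 36.9 kcal/mol barrier in free energy (harmonic, 1 M) above the separated molecules at ωB97M-V/def2-TZVP//B3LYP-D3(BJ)/def2-SVP in the gas phase and a 37.4 kcal/mol barrier in free energy (low modes after Grimme, 1 M) above the separated molecules at ωB97M-V/def2-TZVP//B3LYP-D3(BJ)/def2-SVP in the gas phase.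

The count can also start from the complex that the two partners form, which gives a 37.0 kcal/mol barrier in electronic energy above the complex of the two partners at ωB97M-V/def2-TZVP//B3LYP-D3(BJ)/def2-SVP in the gas phase. From that zero, the low-mode free energy comes to a 34.7 kcal/mol barrier in free energy (low modes after Grimme, 1 atm) above the complex of the two partners at ωB97M-V/def2-TZVP//B3LYP-D3(BJ)/def2-SVP in the gas phase. On the geometry level, counted from the complex of the two partners the barrier in electronic energy at B3LYP-D3(BJ)/def2-SVP in the gas phase is 12.0 kcal/mol higher than counted from the separated molecules. The depth of the complex is no sharp number here: in a double-zeta basis close partners borrow each other's basis functions, and that lowers both the complex and the transition state by a few kcal/mol against the separated molecules.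

The path ends with a 5.9 kcal/mol reaction energy in electronic energy between the minima at the two ends of the path at B3LYP-D3(BJ)/def2-SVP in the gas phase. The same two minima give a 5.8 kcal/mol reaction energy in electronic energy between the minima at the two ends of the path at ωB97M-V/def2-TZVP//B3LYP-D3(BJ)/def2-SVP in the gas phase. The two sides show a 2.3 kcal/mol reaction energy in electronic energy between the separate, relaxed molecules of the two sides at ωB97M-V/def2-TZVP//B3LYP-D3(BJ)/def2-SVP in the gas phase. The blind forecast of 4.0 kcal/mol for the reaction energy in electronic energy between the separate, relaxed molecules of the two sides at ωB97M-V/def2-TZVP//B3LYP-D3(BJ)/def2-SVP in the gas phase turned out 1.7 kcal/mol too high, which counts as a hit.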